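All the forecaster had was the drawing of the two molecules, the bonds that change, the level and the medium. It had no energy, no distance and no bond order from the calculation. The reaction as drawn is `O=c1o[cH:2][cH:4][cH:3][cH:5]1.CO[C:1]#[C:8]C>>CO[C:1]1=[C:8](C)[C@H:2]2OC(=O)[C@@H:5]1[CH:3]=[CH:4]2`. The step drawn here, read from left to right, is a Diels-Alder reaction of a 2-pyrone with an alkyne. Partner A is `O=c1[cH:5][cH:3][cH:4][cH:2]o1`, which bears C2, C3, C4 and C5, and partner B is `C[C:8]#[C:1]OC`, which bears C1 and C8.

Start with what the drawing shows. Partner A is a six-membered ring of five carbons and one oxygen. Going round from the ring oxygen, one meets C2, C4, C3, C5 and then the carbonyl carbon. Partner B carries a methoxy group on C1 and a methyl group on C8. Two bonds form, C5-C1 and C2-C8, and the ring oxygen and the carbonyl carbon stay on as a bridge between C2 and C5. C1-C8, a triple bond in partner B, is a double bond in the product. C3-C4 is a double bond there as well, and C4-C2 and C5-C3 are single bonds.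

The forecaster reasoned that the methoxy group on C1 would donate into the triple bond and make C8 the electron-rich end. It reasoned that the lactone carbonyl would withdraw through the ring and make C2 the electrophilic end, with C5 the less electrophilic one. The forecaster expected C8 and C2 to be the matched pair, so the C2-C8 bond should be well advanced at the transition state. It expected C5-C1 to stay considerably longer, since those two atoms would be the less complementary pair and C1 would carry the methoxy group. The forecaster thought that the complementary polarization should keep the barrier down. It also thought that losing the stabilization of the pyrone ring and bending the alkyne should push the barrier back up. The forecaster judged the transition state to be central overall, since one bond would be fairly advanced and the other would have barely begun.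

Now to the calculation, and to the route the two molecules take. The path runs in one stage. The saddle point on that path has C2-C8 measuring 2.09 Å at the transition state. The forecast of 2.08 Å for C2-C8 is 0.01 Å shorter than the calculated value and counts as a hit. The other new bond in the same structure shows C5-C1 measuring 2.47 Å. The forecast of 2.58 Å for C5-C1 is 0.11 Å longer than the calculated value and counts as a hit. For scale, the finished bonds in the bicyclic product are C2-C8 measuring 1.52 Å at the product end of the path and C5-C1 measuring 1.53 Å.

Distances are one way to read a saddle point, and bond orders are another. By bond order is meant the Wiberg bond order in the IAO basis, by charge the IAO charge, at B3LYP-D3(BJ)/def2-SVP. The two new bonds carry a bond order of 0.41 for C2-C8 at the transition state and a bond order of 0.22 for C5-C1. The old framework is on the move at the same point. The ring of partner A shows a bond order of 1.45 for C3-C4, a bond order of 1.42 for C5-C3 and a bond order of 1.33 for C4-C2. The triple bond of partner B stands at a bond order of 2.28 for C1-C8. Measured against the whole change, C2-C8 stands at 41% of its change in bond order, and C5-C1 stands at 23% of its change in bond order. On average the two forming bonds stand at 32% of their change in bond order. Now the overall look of the structure. The blind forecast that the transition state would be central does not hold: the saddle point is early.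

Next, the orbitals of the two partners. Partner B brings the HOMO of partner B at -6.2 eV at B3LYP-D3(BJ)/def2-SVP, and partner A brings the LUMO of partner A at -1.9 eV at B3LYP-D3(BJ)/def2-SVP. The gap from the HOMO of partner A to the LUMO of partner B at B3LYP-D3(BJ)/def2-SVP, 8.2 eV, is larger than the gap from the HOMO of partner B to the LUMO of partner A at B3LYP-D3(BJ)/def2-SVP, 4.3 eV. At the saddle point the electrons have begun to shift, and partner B has given up 0.11 e of charge at the transition state.

That leaves the energies, the figures a chemist planning this step wants most. The level is ωB97M-V/def2-TZVP//B3LYP-D3(BJ)/def2-SVP in the gas phase and the energies are given in electronic energy, unless something else is named; a barrier is counted from the complex of the two partners. Over the whole step the calculation gives a -39.0 kcal/mol reaction energy in electronic energy between the minima at the two ends of the path at ωB97M-V/def2-TZVP//B3LYP-D3(BJ)/def2-SVP in the gas phase. Getting both molecules into their saddle-point shapes has a price, and the electronic distortion energy of partner B at B3LYP-D3(BJ)/def2-SVP in the gas phase, 17.0 kcal/mol, is smaller than that of partner A, 21.5 kcal/mol. The bookkeeping for the two partners is plain: the 21.5 kcal/mol of electronic energy to distort partner A, the 17.0 kcal/mol of electronic energy to distort partner B and the electronic interaction energy of -19.2 kcal/mol between them add up to the barrier of 19.3 kcal/mol in electronic energy above the separated molecules at B3LYP-D3(BJ)/def2-SVP in the gas phase. How high is the step itself? The answer from the calculation is a barrier of 29.9 kcal/mol in electronic energy above the complex of the two partners at ωB97M-V/def2-TZVP//B3LYP-D3(BJ)/def2-SVP in the gas phase. The blind forecast of 21.0 kcal/mol for the barrier in electronic energy above the complex of the two partners at ωB97M-V/def2-TZVP//B3LYP-D3(BJ)/def2-SVP in the gas phase lies 8.9 kcal/mol under the calculated value.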